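Start with the bonds in `C[Si](C)(C)O[C@H:8]1[CH:7]=[N:5][CH2:3]1>>C[Si](C)(C)O/[CH:8]=[CH:7]/[N:5]=[CH2:3]`: C8-C3 breaks, and no pair of atoms that stands apart on the left ends up bonded on the right. C8-C7 rises to a double bond. N5-C3 rises to a double bond. C7-N5 drops to a single bond.

Now read the structures with me. How big is the ring on the left? It has four atoms: three carbons and one nitrogen. Walk around it and you pass C8, C7, N5 and C3, then arrive back at C8. On the right, those same atoms form an open chain with C8 and C3 at its two ends. The oxygen stays bonded to C8 on both sides, and the silicon keeps its three methyl groups.

The step drawn here, read from left to right, is a four-electron ring opening of a 1-azetine.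

So what do you want to know about this step? How high is its barrier? And when someone quotes you that barrier, what exactly are they quoting? Does the figure depend on the method used for the energy? Does it depend on what surrounds the molecule? Any barrier needs a starting point and a method, so let us fix those now.

Barriers are counted from the reactant at its lowest located minimum; unless something else is named they are given in electronic energy, in the gas phase, at ωB97M-V/def2-TZVP//B3LYP-D3(BJ)/def2-SVP. For this saddle point, the calculation finds a barrier in electronic energy above the reactant at its lowest located minimum at ωB97M-V/def2-TZVP//B3LYP-D3(BJ)/def2-SVP in the gas phase that comes to 28.3 kcal/mol.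

What happens if you keep the structures exactly as they are and change only the method for the energy? On the geometries optimised at B3LYP-D3(BJ)/def2-SVP, the saddle point's and those of the minima on both sides, the barrier in electronic energy above the reactant at its lowest located minimum in the gas phase comes to 24.6 kcal/mol at B3LYP-D3(BJ)/def2-SVP, 25.7 kcal/mol at B3LYP-D3(BJ)/6-31G(d), 27.6 kcal/mol at M06-2X/6-311+G(d,p), 28.7 kcal/mol at ωB97X-D/def2-TZVP and 28.3 kcal/mol at ωB97M-V/def2-TZVP.

Now take those figures one at a time, and compare each with the method that produced the structures. Going from B3LYP-D3(BJ)/def2-SVP to B3LYP-D3(BJ)/6-31G(d)//B3LYP-D3(BJ)/def2-SVP, in electronic energy in the gas phase, raises the barrier, counted from the reactant at its lowest located minimum, by 1.1 kcal/mol. Here is the second comparison: going from B3LYP-D3(BJ)/def2-SVP to M06-2X/6-311+G(d,p)//B3LYP-D3(BJ)/def2-SVP, in electronic energy in the gas phase, raises the barrier, counted from the reactant at its lowest located minimum, by 3.0 kcal/mol. And the third: going from B3LYP-D3(BJ)/def2-SVP to ωB97X-D/def2-TZVP//B3LYP-D3(BJ)/def2-SVP, in electronic energy in the gas phase, raises the barrier, counted from the reactant at its lowest located minimum, by 4.0 kcal/mol.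

What about the surroundings? You have two continuum models and two media to go through, which makes four comparisons. Going from the gas phase to a conductor-like polarizable continuum model of toluene at B3LYP-D3(BJ)/def2-SVP, in electronic energy, moves the barrier, counted from the reactant at its lowest located minimum, by 0.2 kcal/mol, which counts as about the same. With the other model, going from the gas phase to the SMD (solvation model based on density) continuum model of toluene at B3LYP-D3(BJ)/def2-SVP, in electronic energy, moves the barrier, counted from the reactant at its lowest located minimum, by 0.7 kcal/mol, which counts as about the same. Now for the second medium: going from the gas phase to a conductor-like polarizable continuum model of acetonitrile at B3LYP-D3(BJ)/def2-SVP, in electronic energy, moves the barrier, counted from the reactant at its lowest located minimum, by 0.4 kcal/mol, which counts as about the same. And with the other model again, going from the gas phase to the SMD (solvation model based on density) continuum model of acetonitrile at B3LYP-D3(BJ)/def2-SVP, in electronic energy, moves the barrier, counted from the reactant at its lowest located minimum, by 0.6 kcal/mol, which counts as about the same.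

One question remains: where does the step lead? The ring on the left has become the open chain on the right, so compare the two ends of the path.

The step has a reaction energy in electronic energy between the minima at the two ends of the path at B3LYP-D3(BJ)/def2-SVP in the gas phase that comes to -9.9 kcal/mol.

The step also has a reaction energy in electronic energy between the minima at the two ends of the path at ωB97M-V/def2-TZVP//B3LYP-D3(BJ)/def2-SVP in the gas phase that comes to -4.3 kcal/mol.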